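Let us begin with what the drawing gives us, before we think about any energy. On one side of the board we have `c1ccc([C:8]#[N+:7][S-:4])cc1`, and on the other `CCC[CH:2]=[CH2:9]`. In the first molecule a phenyl group sits on C8, C8 is joined by a triple bond to N7, and N7 is joined to S4, which carries no other group. The drawing puts a formal plus on N7 and a formal minus on S4. The two ends of this chain are a carbon bearing a phenyl group and a sulfur bearing nothing. In the second molecule a propyl group sits on C2, C2 is joined by a double bond to C9, and C9 is a methylene end. Each molecule offers two ends, so there are two ways to close a ring.

We write one way down as `c1ccc([C:8]#[N+:7][S-:4])cc1.CCC[CH:2]=[CH2:9]>>CCC[C@H:2]1[S:4][N:7]=[C:8](c2ccccc2)[CH2:9]1`. This is the substituted carbon at sulfur path: C8-C9 forms and S4-C2 forms. On this path C9-C2 drops to a single bond and C8-N7 drops to a double bond. The product is `CCC[C@@H]1CC(c2ccccc2)=NS1`, a five-membered ring in which the sulfur is bonded to the ring carbon bearing the propyl group, and a methylene carbon stands between that carbon and the one bearing the phenyl group.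

The rival way is `c1ccc([C:8]#[N+:7][S-:4])cc1.CCC[CH:2]=[CH2:9]>>CCC[C@H:2]1[C:8](c2ccccc2)=[N:7][S:4][CH2:9]1`, the substituted carbon at carbon path. Here C8-C2 forms and S4-C9 forms, C2-C9 drops to a single bond, and C8-N7 drops to a double bond. Its product `CCC[C@@H]1CSN=C1c1ccccc1` is again a five-membered ring, but now the ring carbon bearing the propyl group sits directly beside the ring carbon bearing the phenyl group, and the methylene carbon is bonded to sulfur. The four reacting atoms are the same on both paths, and the pairing is what differs.

What would one expect from these structures alone? The forecaster reasoned that C8 would be the electrophilic end and that S4 would be the soft, nucleophilic end. It reasoned that the occupied orbital of the alkene would be largest at C9 and that C2 would be the better site for sulfur. The forecaster thought that joining C8 to C9 and S4 to C2 would keep the phenyl and propyl groups apart in the forming ring. It thought that the other pairing would force the propyl group against the phenyl group. The forecaster reasoned that both arguments would point the same way. The forecaster expected that the substituted carbon at sulfur path would have the lower barrier.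

Now we turn to the calculation, and energies are given in electronic energy at ωB97M-V/def2-TZVP//B3LYP-D3(BJ)/def2-SVP in the gas phase and a barrier is counted from the separated molecules, unless something else is named. The blind forecast that the substituted carbon at sulfur path would have the lower barrier does not hold: the barrier in electronic energy above the separated molecules at ωB97M-V/def2-TZVP//B3LYP-D3(BJ)/def2-SVP in the gas phase on the substituted carbon at sulfur path, 9.3 kcal/mol, and that on the substituted carbon at carbon path, 9.9 kcal/mol, are about the same. Written as one gap, the barrier in electronic energy above the separated molecules at ωB97M-V/def2-TZVP//B3LYP-D3(BJ)/def2-SVP in the gas phase of the substituted carbon at carbon path and that of the substituted carbon at sulfur path lie 0.6 kcal/mol apart, which counts as about the same. With that gap on the board, the substituted carbon at sulfur path and the substituted carbon at carbon path lie too close to name a winner.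

So what do the two saddle points look like? For the pairing of C8 with C9, the optimised structure has C8-C9 at 2.25 Å and S4-C2 at 2.80 Å at the transition state of the substituted carbon at sulfur path. For the pairing of C8 with C2, the saddle point has C8-C2 at 2.27 Å and S4-C9 at 2.72 Å at the transition state of the substituted carbon at carbon path. One convention before we read anything beyond distances: charges are IAO charges and bond orders are Wiberg bond orders in the IAO basis, at B3LYP-D3(BJ)/def2-SVP. On position along each path, the transition state is early in both paths.

Now we walk around the atoms. At the phenyl-bearing carbon, the charge on C8 at the transition state of the substituted carbon at sulfur path, 0.11 e, and that at the transition state of the substituted carbon at carbon path, 0.10 e, are about the same. At the sulfur, the charge on S4 at the transition state of the substituted carbon at carbon path, 0.04 e, is more positive than that at the transition state of the substituted carbon at sulfur path, 0.01 e. Then we look at the two carbons of the old double bond. The alkene carbons show a charge of -0.32 e on C9 at the transition state of the substituted carbon at sulfur path and a charge of -0.10 e on C2. Their counterparts show a charge of -0.28 e on C9 at the transition state of the substituted carbon at carbon path and a charge of -0.15 e on C2.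

Finally we come to the two rings themselves: the reaction energy in electronic energy between the separate, relaxed molecules of the two sides at ωB97M-V/def2-TZVP//B3LYP-D3(BJ)/def2-SVP in the gas phase on the substituted carbon at carbon path, -51.8 kcal/mol, is higher than that on the substituted carbon at sulfur path, -53.2 kcal/mol. One last pair of barriers goes on the board: the barrier in electronic energy above the separated molecules at B3LYP-D3(BJ)/def2-SVP in the gas phase on the substituted carbon at sulfur path, 4.7 kcal/mol, and that on the substituted carbon at carbon path, 5.7 kcal/mol, are about the same.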